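How high is the barrier when a rhodium hydride hands one hydrogen to the alkene of our quinone substrate? Here is the step to look at: `[RhH2+:4]<-1(<-[P:5](C)(C)C)(<-[CH2:1]=[CH:6]1CCC1C(c2c(cccc2)C(C=1C)=O)=O)(<-[P:3](C)(C)C)<-[OH]C>>[RhH+:4](<-[P:3](C)(C)C)([C@H:6](CCC1C(c2c(cccc2)C(=O)C=1C)=O)[CH3:1])(<-[OH]C)<-[P:5](C)(C)C`

The source of both geometries and energies is the neural network potential OrbMol v2. Start at the metal. In the starting complex Rh4 holds two trimethylphosphine ligands and methanol. Two hydrogens also sit on Rh4, H4 and an unlabelled partner, and the alkene C1-C6 fills the last place, held side-on.

Now follow the chain away from the metal. C1 is the terminal methylene carbon, and C6 carries one hydrogen and a pair of methylene groups. These lead to a quinone ring fused to a benzene ring, with a methyl group on the neighbouring ring carbon. Both carbonyl groups are drawn the same at the start and at the end.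

The step is an insertion of an alkene into one rhodium-hydrogen bond of a cationic dihydride. The atom on the move is H4. In the end drawing C6 is bonded to Rh4 as a secondary alkyl carbon, C1 has become a methyl group, and the unnamed hydrogen is still on the metal. C1-H4 forms while Rh4-H4 and Rh4-C1 turn into an agostic contact.

This is a single step of the cycle, from a complex treated as already formed.

The drawing leaves some matters open. Does the alkene have to turn before H4 can reach C1? The alkene starts lined up with the bond from Rh4 to H4, so no turn is in the barrier. What does the end look like around C1? Though it is not drawn, at the end H4 and C1 are still held by Rh4, an agostic contact. How many ligand arrangements went into the calculation? One arrangement of the ligands was computed. What is the overall charge, and is anything paired with it? The whole carries one positive charge in all, with no counterion.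

Now the shape, starting with the bond that H4 leaves. Rh4-H4 goes from 1.57 Å before the step to 1.62 Å at the saddle and to 1.84 Å after the step. Next comes the carbon that receives it. Rh4-C1 runs from 2.27 Å before the step to 2.24 Å in the transition structure and to 2.31 Å after the step. C1-H4 is 1.19 Å after the step. No length is given for C1-H4 at the transition state, where the method is less certain. The old alkene bond and the link to C6 tell the rest of the story. C6-C1 moves from 1.38 Å before the step to 1.42 Å at the saddle and to 1.50 Å after the step. At the transition state Rh4-C6 is 2.16 Å, after the step 2.07 Å. At the saddle point the angle C6-Rh4-H4 comes to about 80°; it is about 100° before the step and 70° after the step. Around the metal, the phosphines read as follows. Rh4-P3 passes from 2.38 Å before the step to 2.32 Å in the transition structure and to 2.23 Å after the step. At the saddle point Rh4-P5 reads 2.32 Å; it is 2.28 Å before the step and 2.37 Å after the step.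

For the energies, a word on where they come from. OrbMol v2 approximates ωB97M-V/def2-TZVPD, and a small network taught at this level on like steps corrected its electronic energies. Zero-point energy is not part of the electronic energies, and a hydrogen moves in this step. The zero is the first minimum, with gas-phase electronic energy. Here is the answer to the opening question: the step climbs over a 2.7 kcal/mol barrier. A single initial conformer stands behind the barrier. From the far side the complex meets a return barrier of 5.0 kcal/mol. The step ends 2.3 kcal/mol below its start. In one direction, forward or back, the barrier lies near the method's error.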